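As drawn, the reactant `CO[C:3](=[CH2:1])[O:8][CH2:6][C:9](C(C)C)=[CH2:4]` joins two alkene units through one oxygen. C3 carries the methylene end C1, a methoxy group and O8. O8 is linked to the methylene carbon C6, and C6 to C9, which bears an isopropyl group and the second methylene end, C4. In the product `CO[C:3]([CH2:1][CH2:4][C:9](C(C)C)=[CH2:6])=[O:8]` the bond C1-C4 forms and O8-C6 breaks. C3-O8 rises to a double bond, as does C6-C9, while C1-C3 drops to a single bond, and so does C9-C4. At the transition state the reacting atoms form a ring of six atoms, a chair.

The forecaster reasoned that the methoxy group on C3 would donate toward the emerging carbonyl group and would steady the positive character thought to build at C3. It therefore expected a climb below that of an allyl vinyl ether without such a group. The isopropyl group on C9 was expected to matter hardly at all, standing at the central carbon of the allyl part. For the reaction energy, the forecaster argued that the exchange of the alkene at C1-C3 for an ester carbonyl should be strongly favourable, and that the alkene count would otherwise stay the same. It expected a step distinctly downhill.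

A word on convention is needed at this point: unless something else is named, an energy here is an electronic energy at ωB97M-V/def2-TZVP on geometries from B3LYP-D3(BJ)/def2-SVP in the gas phase, and a barrier is counted from the reactant at its lowest located minimum. For this saddle point the calculation gives a barrier in electronic energy above the reactant at its lowest located minimum at ωB97M-V/def2-TZVP//B3LYP-D3(BJ)/def2-SVP in the gas phase that comes to 26.0 kcal/mol. On the height of the climb, the blind forecast of 25.0 kcal/mol for the barrier in electronic energy above the reactant at its lowest located minimum at ωB97M-V/def2-TZVP//B3LYP-D3(BJ)/def2-SVP in the gas phase lies 1.0 kcal/mol under the calculated value and counts as a hit. The two sides of the step are separated by a -35.9 kcal/mol reaction energy in electronic energy between the separate, relaxed molecules of the two sides at ωB97M-V/def2-TZVP//B3LYP-D3(BJ)/def2-SVP in the gas phase. The blind forecast of -27.0 kcal/mol for the reaction energy in electronic energy between the separate, relaxed molecules of the two sides at ωB97M-V/def2-TZVP//B3LYP-D3(BJ)/def2-SVP in the gas phase lies 8.9 kcal/mol over the calculated value.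

The same saddle point can be quoted in other kinds of energy. With the vibrational ground level included, going from electronic energy to electronic energy with zero-point energy at B3LYP-D3(BJ)/def2-SVP in the gas phase lowers the barrier, counted from the reactant at its lowest located minimum, by 1.7 kcal/mol. The enthalpy of activation is the difference in heat content between saddle point and reactant, thermal contributions included. For that quantity, going from electronic energy to enthalpy at B3LYP-D3(BJ)/def2-SVP in the gas phase lowers the barrier, counted from the reactant at its lowest located minimum, by 1.8 kcal/mol. Next comes the free energy, for which the computed value is a barrier in free energy (harmonic, 1 atm) above the reactant at its lowest located minimum at ωB97M-V/def2-TZVP//B3LYP-D3(BJ)/def2-SVP in the gas phase that comes to 25.1 kcal/mol. As to the size of this step, going from electronic energy to free energy (harmonic, 1 atm) at B3LYP-D3(BJ)/def2-SVP in the gas phase moves the barrier, counted from the reactant at its lowest located minimum, by 0.9 kcal/mol, which counts as about the same. The treatment of the low modes is a separate choice, and going from electronic energy to free energy (low modes after Grimme, 1 atm) at B3LYP-D3(BJ)/def2-SVP in the gas phase lowers the barrier, counted from the reactant at its lowest located minimum, by 1.5 kcal/mol. With the other standard state, the optimised structures yield a barrier in free energy (low modes after Grimme, 1 M) above the reactant at its lowest located minimum at ωB97M-V/def2-TZVP//B3LYP-D3(BJ)/def2-SVP in the gas phase that comes to 24.5 kcal/mol.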